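`CC(=O)N(C)[C:9]1=[C:2](C(F)(F)F)[N:6](C)[C:8](=[O:4])[C:5]1=O>>CC(=O)N(C)[C:9](/[C:2](C(F)(F)F)=[N:6]/C)=[C:5]=O.[C-:8]#[O+:4]`

`CCC(=O)[C:9]1=[C:2](C(F)(F)F)[N:6](C)[C:8](=[O:4])[C:5]1=O>>CCC(=O)[C:9](/[C:2](C(F)(F)F)=[N:6]/C)=[C:5]=O.[C-:8]#[O+:4]`

The two reactions shown share their class: either one, taken from left to right as drawn, is a loss of carbon monoxide from a pyrrole-2,3-dione to an imidoylketene.

In both reactions the left-hand side is one molecule: a five-membered ring of C9, C2, N6, C8 and C5, with a trifluoromethyl group on C2, a methyl group on N6, O4 double-bonded to C8 and a second carbonyl oxygen on C5. The right-hand side is two molecules: an open-chain imidoylketene, and carbon monoxide, made up of C8 and O4. Two bonds break, N6-C8 and C8-C5; C8 leaves the ring, and the chain of C5, C9, C2 and N6 is open. The right-hand side joins no pair of atoms that is unbonded on the left-hand side. Four drawn bonds differ in multiplicity. N6-C2 is single on the left-hand side and double on the right-hand side. C9-C2 is double on the left-hand side and single on the right-hand side. C5-C9 is single on the left-hand side and double on the right-hand side, where it forms the ketene unit with C5 and its oxygen. C8-O4 is double on the left-hand side and triple on the right-hand side. The one changed group stands on C9 on each side: an acetyl(methyl)amino group, bonded through its nitrogen, in the acetyl(methyl)amino member, and a propanoyl group, bonded through its carbonyl carbon, in the propanoyl member. C9 carries two of the bonds of changed multiplicity, C5-C9 and C9-C2, and lies next to C5, one end of the broken C8-C5 bond.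

For both members the reaction energy is taken between the separate, relaxed molecules of the two sides, right-hand side less left-hand side; a difference of 1.0 kcal/mol or less is too close to call; above that, the lower reaction energy is the more negative or less positive one; the level B3LYP-D3(BJ)/def2-SVP and electronic energy are common to the four reaction energies; structures are not part of the comparison: reactants and products are the gas-phase ones in both media.

In the gas phase the acetyl(methyl)amino member shows a reaction energy of 39.7 kcal/mol, the propanoyl member one of 35.5 kcal/mol; the two differ by 4.2 kcal/mol, with the propanoyl member the lower.

In a conductor-like polarizable continuum model of acetonitrile the reaction energy of the acetyl(methyl)amino member is 42.7 kcal/mol and that of the propanoyl member 39.4 kcal/mol: a difference of 3.3 kcal/mol, and the propanoyl member lies lower.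

On paper, the propanoyl member's reaction forwards and the acetyl(methyl)amino member's backwards add up to an exchange, whose energy is the propanoyl member's reaction energy less the acetyl(methyl)amino member's.

The shifts from the gas phase to the conductor-like model of acetonitrile are +3.0 kcal/mol (the acetyl(methyl)amino member) and +3.9 kcal/mol (the propanoyl member); the difference was -4.2 kcal/mol and becomes -3.3 kcal/mol: a change of 0.9 kcal/mol.

The count for this class covers 202 pairs built from 139 reactions: signs aside, the median is 4.5 kcal/mol for a reaction energy's shift and 0.7 kcal/mol for a difference's change, and 1.6 kcal/mol bounds the change in eight pairs out of ten; of 150 pairs with a lower member in the gas phase, that member is still the lower in the conductor-like model of acetonitrile in 135, the other one in none, and the call is too close in 15; that count includes this pair.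

Given a further pair from this class, the difference in the gas phase serves as the estimate in the conductor-like model of acetonitrile, to within 1.6 kcal/mol eight times out of ten; the ranking is kept in 135 of 150 ranked pairs; one reaction energy alone shifts by 4.5 kcal/mol in the median, at least double the 0.7 kcal/mol of a difference; what is measured is the change of medium, not the error of the continuum model.

The rule, applied to this pair, misses by 0.9 kcal/mol, within the 1.6 kcal/mol allowed; and the propanoyl member keeps the lower reaction energy from the gas phase to the conductor-like model of acetonitrile.

How often such an estimate holds was counted on some computed cases of the class; for further cases it may hold less often.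

With the geometries unchanged, a better level, ωB97M-V/def2-TZVP, gives gas-phase reaction energies of +30.1 kcal/mol for the acetyl(methyl)amino member and +25.1 kcal/mol for the propanoyl member.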